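`CC(C)C[S@:1]([CH2:4][CH:9]=[CH2:5])=[O:3]`

I look at sulfur first. S1 bears an isobutyl group, the oxygen O3 and an allyl chain attached through C4. That chain runs from C4 through C9 to C5, and C5 is the terminal alkene carbon. The step as drawn is `CC(C)C[S@:1]([CH2:4][CH:9]=[CH2:5])=[O:3]>>CC(C)C[S:1][O:3][CH2:5][CH:9]=[CH2:4]`.

The step drawn here, read from left to right, is a [2,3]-sigmatropic rearrangement of an allylic sulfoxide or selenoxide (the Mislow-Evans type).

I read the changes off the drawing. C5-O3 forms and C4-S1 breaks. C9-C4 rises to a double bond. C5-C9 drops to a single bond, and so does S1-O3. The atoms S1, O3, C5, C9 and C4 make a ring of five atoms at the transition state.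

How high should the climb be? The forecaster pictured both bonds changing in one concerted stroke. The forecaster assumed that the isobutyl group would act as a spectator. It expected no help from substituents on the allyl chain. The forecaster reasoned that O3 should be a good nucleophilic end. The barrier should stay beneath that of a homolytic cleavage. It thought the sulfur-carbon bond would still have to stretch considerably.

Now the two ends. The forecaster reasoned that the polarized sulfur-oxygen bond of the reactant was worth a great deal of bond energy. It thought the product traded that bond for an ordinary sulfur-oxygen single bond plus a carbon-oxygen bond. The step should therefore run uphill.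

I need real energies now. Unless something else is named, an energy here is an electronic energy at ωB97M-V/def2-TZVP on geometries from B3LYP-D3(BJ)/def2-SVP in the gas phase, and a barrier is counted from the reactant at its lowest located minimum. For the saddle point the calculation gives a barrier in electronic energy above the reactant at its lowest located minimum at ωB97M-V/def2-TZVP//B3LYP-D3(BJ)/def2-SVP in the gas phase that comes to 25.4 kcal/mol. The blind forecast of 24.0 kcal/mol for the barrier in electronic energy above the reactant at its lowest located minimum at ωB97M-V/def2-TZVP//B3LYP-D3(BJ)/def2-SVP in the gas phase was 1.4 kcal/mol too low, which counts as a hit.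

Where else can I start the count? The minimum at the reactant end of the path is a starting point of its own. From there I get a barrier in electronic energy above the minimum at the reactant end of the path at ωB97M-V/def2-TZVP//B3LYP-D3(BJ)/def2-SVP in the gas phase that comes to 25.4 kcal/mol.

Next I keep the geometries and change the method. On the geometries optimised at B3LYP-D3(BJ)/def2-SVP, the saddle point's and those of the minima on both sides, the barrier in electronic energy above the reactant at its lowest located minimum in the gas phase comes to 13.0 kcal/mol at B3LYP-D3(BJ)/def2-SVP, 14.5 kcal/mol at B3LYP-D3(BJ)/6-31G(d), 19.9 kcal/mol at M06-2X/6-311+G(d,p), 26.0 kcal/mol at ωB97X-D/def2-TZVP and 25.4 kcal/mol at ωB97M-V/def2-TZVP. I take the shifts one by one. First, set against B3LYP-D3(BJ)/def2-SVP, B3LYP-D3(BJ)/6-31G(d)//B3LYP-D3(BJ)/def2-SVP raises the barrier, counted from the reactant at its lowest located minimum, by 1.5 kcal/mol, both in electronic energy in the gas phase. Next, set against B3LYP-D3(BJ)/def2-SVP, M06-2X/6-311+G(d,p)//B3LYP-D3(BJ)/def2-SVP raises the barrier, counted from the reactant at its lowest located minimum, by 6.9 kcal/mol, both in electronic energy in the gas phase. Finally, set against B3LYP-D3(BJ)/def2-SVP, ωB97X-D/def2-TZVP//B3LYP-D3(BJ)/def2-SVP raises the barrier, counted from the reactant at its lowest located minimum, by 13.0 kcal/mol, both in electronic energy in the gas phase.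

That leaves where the step leads. The step ends with a reaction energy in electronic energy between the minima at the two ends of the path at ωB97M-V/def2-TZVP//B3LYP-D3(BJ)/def2-SVP in the gas phase that comes to 0.4 kcal/mol. The calculation also has a reaction energy in electronic energy between the separate, relaxed molecules of the two sides at ωB97M-V/def2-TZVP//B3LYP-D3(BJ)/def2-SVP in the gas phase that comes to 0.4 kcal/mol. I note a reaction energy in electronic energy between the minima at the two ends of the path at B3LYP-D3(BJ)/def2-SVP in the gas phase that comes to -9.8 kcal/mol. The blind forecast of 7.0 kcal/mol for the reaction energy in electronic energy between the separate, relaxed molecules of the two sides at ωB97M-V/def2-TZVP//B3LYP-D3(BJ)/def2-SVP in the gas phase was 6.6 kcal/mol too high.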